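A forecaster working blind saw the drawn structures, the bonds that change, the level, the medium and the question asked, and it saw no number of the calculation. The step as drawn is `CC(C)[C@@:4]1(C)[C:5](C)=[CH:1][C:8]1=O>>CC(C)/[C:4](C)=[C:5](/C)[CH:1]=[C:8]=O`. As drawn, from left to right, this step is an electrocyclic ring opening of a cyclobutenone to a vinylketene.

The reactant contains a four-membered ring. Its members are C1, C4, C5 and C8. C8 carries the carbonyl oxygen, and C4 is a saturated quaternary carbon bearing a methyl group and an isopropyl group. C5 carries a methyl group and is double-bonded to C1, which bears one hydrogen. On going to the product, C8-C4 breaks and C5-C4 rises to a double bond. C1-C5 drops to a single bond, and C8-C1 rises to a double bond. C8 ends up as the central carbon of a ketene unit, joined to both C1 and the oxygen.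

The forecaster thought the barrier should stay below that of a plain cyclobutene. It reasoned that the carbonyl group would lower the orbital energy gap, and that the substituents at C4 would help. From these two effects it judged that a definite figure for the barrier could be named. The forecaster pictured C8-C4 at the transition state as a stretched bond still far from broken. It also expected the pi system to be only partly delocalized at that point. The forecaster concluded that the transition state should lie centrally between reactant and product.

The calculation takes up these questions one at a time, beginning with the shape of the route. The path has a single stage. For the energies, energies are given in electronic energy at B3LYP-D3(BJ)/def2-TZVP//B3LYP-D3(BJ)/def2-SVP in the gas phase, unless something else is named, and a barrier is counted from the minimum at the reactant end of the path. The opening of `CC1=CC(=O)[C@@]1(C)C(C)C` faces a 27.7 kcal/mol barrier in electronic energy above the minimum at the reactant end of the path at B3LYP-D3(BJ)/def2-TZVP//B3LYP-D3(BJ)/def2-SVP in the gas phase. The blind forecast of 28.0 kcal/mol for the barrier in electronic energy above the minimum at the reactant end of the path at B3LYP-D3(BJ)/def2-TZVP//B3LYP-D3(BJ)/def2-SVP in the gas phase was 0.3 kcal/mol too high, which counts as a hit. For the overall step, the calculation reports a reaction energy in electronic energy between the minima at the two ends of the path at B3LYP-D3(BJ)/def2-TZVP//B3LYP-D3(BJ)/def2-SVP in the gas phase that comes to -0.2 kcal/mol.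

Attention then passes to the bond that breaks. The computed path has C8-C4 at 1.57 Å at the reactant end of the path and C8-C4 at 2.16 Å at the transition state. The forecast of 2.10 Å for C8-C4 was 0.06 Å too short, which counts as a hit.

The electrons of the ring come next. Here the charges are IAO charges and the bond orders are of Wiberg's kind, in the IAO basis, at B3LYP-D3(BJ)/def2-SVP. The carbonyl carbon C8 carries 0.37 e on C8 at the reactant end of the path, then 0.38 e on C8 at the transition state. Its partner C4 carries -0.01 e on C4 at the reactant end of the path, then -0.06 e on C4 at the transition state. The bond between these two atoms shows a bond order of 0.39 for C8-C4. The remaining bonds of the ring show a bond order of 1.38 for C8-C1, a bond order of 1.31 for C5-C4 and a bond order of 1.35 for C1-C5. C8-C4 stands at 60% of its change in bond order. As for the position of the saddle point along the path, the blind forecast that the transition state would be central does not hold: the saddle point is late. On the same geometries the more reliable ωB97M-V/def2-TZVP gives this step a barrier of 32.5 kcal/mol and a reaction energy of +4.3 kcal/mol. In electronic energy the step is therefore uphill, not downhill.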